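On seeing `C1([C@H]([C@H](c2ccccn2)[N:1]([C@@H](c2ccccn2)C1)CC=C)C(OC)=O)=O.C=C[CH2:3][Br:8]>>C([N+:1]1([C@H]([C@H](C(=O)OC)C(C[C@@H]1c1ccccn1)=O)c1ccccn1)[CH2:3]C=C)C=C.[Br-:8]`, the forecaster pictured one attack of the ring nitrogen on the back of the allylic carbon. The step is an SN2 attack on an alkyl halide by a tertiary amine. The forecaster reasoned that two neutral partners would give an ammonium ion and a bromide ion. It argued that the transition state would have to pay for much of that charge separation itself. The vinyl group next to C3 should lower the barrier through overlap with the orbital at C3. The forecaster judged N1 a poor nucleophile. The two ring carbons bearing pyridyl groups and the allyl group on N1 should impede the approach of C3. The forecaster reasoned that the pyridyl rings and the more remote ketone and ester groups would reduce the basicity of the lone pair. Both effects should raise the barrier. The forecaster thought that the large polarizable substrate and the pyridine ring hydrogens could offset this in part by supporting the bromide charge. The impeded approach should keep the forming N1-C3 bond somewhat long. The forecaster expected C3-Br8 to be stretched well beyond its normal length.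

Now for the calculation. The source of both geometries and energies is the neural network potential OrbMol v2. In this account, values are gas-phase electronic energy, measured from the two partners' complex, if nothing else is said. The computation returns a barrier of 35.2 kcal/mol. The blind guess of 23.0 kcal/mol for the barrier was 12.2 kcal/mol too low. The path began from a single initial conformer.

The geometry comes next. Below, GFN2-xTB yielded the Wiberg bond orders and the charges. The three reacting atoms form an angle N1-C3-Br8 of 157° at the saddle. For the new bond, the optimised structure shows N1-C3 of length 1.96 Å in the transition structure. The forecast of 2.08 Å for N1-C3 was 0.12 Å too long. The same pair of atoms carries a bond order of 0.39 for N1-C3, and the product has N1-C3 measuring 1.53 Å at the product end. The breaking bond is the remaining question. The allyl bromide has a C3-Br8 length of 1.96 Å at the reactant end of the path. The computed structure of the barrier top shows a bond order of 0.40 for C3-Br8 at the saddle point and C3-Br8 measuring 2.65 Å at the transition state. The forecast of 2.48 Å for C3-Br8 lay 0.17 Å too short. The potential mimics ωB97M-V with def2-TZVPD.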